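What happens, bond by bond, in the step `C/[C:9]([CH3:5])=[C:2](\C)[N-:7][N+:10]#[C:4]c1ccc(C#N)cc1>>C[C:9](=[CH2:5])/[C:2](C)=[N:7]\[N:10]=[CH:4]\c1ccc(C#N)cc1`, and how high is its barrier?

H5-C4 has to form and H5-C5 has to break. As drawn, from left to right, this step is a [1,6] shift of hydrogen from a methyl group, cis to the dipole on the far carbon of the vinyl group, to the nitrile carbon of an N-vinyl nitrile imine, giving an azine. This shift is one of two rival steps of this nitrile imine, and this calculation does not show it to beat the other, ring closure to a 4H-pyrazole.

The drawn structures show what else has to change. C5 is a methyl carbon on C9, and C9 carries a further methyl group. C9 is double-bonded to C2, and C2 holds one methyl group and N7. N7 bears the formal negative charge and N10 the formal positive charge. N10 is triply bonded to C4, which carries an aryl ring with a cyano group. In the product, C5-C9 rises to a double bond, C2-N7 rises to a double bond and C9-C2 drops to a single bond. N10-C4 is drawn triple in the reactant and double in the product, and the formal charges are gone.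

How long are the two bonds to H5 at the saddle point? The optimised structure has 1.41 Å for H5-C4 and 1.32 Å for H5-C5 at the transition state. The end points of the path have H5-C5 measuring 1.11 Å at the reactant end of the path and H5-C4 measuring 1.10 Å at the product end of the path.

How far has each bond changed? Bond orders are Wiberg bond orders in the IAO basis and charges are IAO charges, at B3LYP-D3(BJ)/def2-SVP. In the calculation, H5-C4 stands at 43% of its change in bond order at the transition state, and H5-C5 stands at 45% of its change in bond order. H5-C5 and H5-C4 are about equally far along at the transition state. The saddle point has an H5-C4 bond order of 0.40 at the transition state and an H5-C5 bond order of 0.52. Along the chain, the same structure has a C5-C9 bond order of 1.26 and a C2-N7 bond order of 1.29. Beside these stand a C9-C2 bond order of 1.46 and an N10-C4 bond order of 1.89.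

Which charge does H5 carry on its way? The calculation places 0.12 e on H5 at the reactant end of the path and 0.12 e on H5 at the transition state.

Where between reactant and product does the saddle point lie? This is a central transition state, with a synchronicity of 0.98 at the transition state. Over its whole length, the path has a single stage.

How high is the climb, and where does the step end? For both questions, energies are given in enthalpy at ωB97M-V/def2-TZVP//B3LYP-D3(BJ)/def2-SVP in the gas phase and a barrier is counted from the reactant at its lowest located minimum, unless something else is named. The calculation gives a barrier of 19.8 kcal/mol at ωB97M-V/def2-TZVP//B3LYP-D3(BJ)/def2-SVP in the gas phase, in enthalpy, above the reactant at its lowest located minimum. The step ends with a -29.7 kcal/mol reaction energy at ωB97M-V/def2-TZVP//B3LYP-D3(BJ)/def2-SVP in the gas phase, in enthalpy, between the reactant and the product, each at its lowest located minimum.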